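What sits at the reacting atoms of this ketene, which bonds change, and what do I do with its barrier?

Start from the reaction as drawn: `O=[C:6]=[C:3](C1OCCO1)/[CH:9]=[CH:4]\[CH:8]=[CH2:1]>>O=[C:6]1[CH2:1][CH:8]=[CH:4][CH:9]=[C:3]1C1OCCO1`.

The step drawn here, read from left to right, is a six-electron ring closure of a dienylketene to a cyclohexa-2,4-dienone.

Look at the groups on and next to the reacting atoms. C6 is the central carbon of the ketene: it carries the oxygen by a double bond, is joined to C3 by a second double bond, and bears no other group. C3 is the other ketene carbon, and it bears two substituents. One is a saturated five-membered ring, attached through its carbon that stands between two ring oxygens; a two-carbon bridge links those oxygens. That ring carbon is no reacting atom, and the ring stands unchanged on both sides of the arrow. The other substituent on C3 is the chain that holds the remaining reacting atoms, in the sequence C9, C4, C8, C1. C9-C4 is a double bond, drawn cis, with C3 and C8 on the same side. C4-C8 is a single bond, and C8-C1 is a double bond. C9, C4 and C8 each bear one hydrogen, and C1 is a methylene end.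

Now the changes. One bond forms: C6-C1, which joins the central ketene carbon to the methylene end and closes a six-membered ring of C6, C1, C8, C4, C9 and C3. No bond breaks, and no hydrogen moves from one atom to another. C6-C3 drops to a single bond. C9-C4 drops to a single bond. C8-C1 drops to a single bond. C3-C9 rises to a double bond. C4-C8 rises to a double bond.

What is new in `O=[C:6]1[CH2:1][CH:8]=[CH:4][CH:9]=[C:3]1C1OCCO1` is this carbocycle: C6 is now a ring ketone carbon, C1 a ring methylene, and C3 bears the five-membered ring on a ring double bond.

Both barriers count from the reactant at its lowest located minimum, at B3LYP-D3(BJ)/def2-SVP, with geometries and harmonic frequencies of that level, as an ideal gas at 298.15 K and 1 atm; in this class one molecule passes through the saddle point. A Gibbs free energy of activation adds to the electronic barrier the changes in zero-point energy, thermal enthalpy and, times minus the temperature, entropy. The barrier goes from 11.4 kcal/mol in electronic energy to 12.7 kcal/mol in free energy: by +1.3 kcal/mol. One molecule keeps its translation and nearly all its rotation: the entropy term alone comes to +2.4 kcal/mol. Over 66 counted reactions of the class: a median of +1.3 kcal/mol, +0.7 kcal/mol to +2.1 kcal/mol for four in five; here it lies inside that range. What to try on a further reaction of the class: add 1.3 kcal/mol, allow a margin of 0.8 kcal/mol; at least four cases in five stayed inside that. Here: 12.7 kcal/mol by the sum, 12.7 kcal/mol by the calculation: 0.0 kcal/mol apart, inside the margin.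

How often such an estimate holds was counted on some computed cases of the class; for further cases it may hold less often.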